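`C[O:3][C:2][CH2:7]c1ccc(C(F)(F)F)cc1`

Start with what hangs on the two carbons that matter. C2 carries a methoxy group through O3, and that oxygen has a methyl group on its other side. C7, the neighbour of C2, carries a phenyl ring, and that ring has a trifluoromethyl group at the para position, opposite the ring carbon bonded to C7. Those are the groups on or next to the reacting atoms, and the reaction as drawn is `C[O:3][C:2][CH2:7]c1ccc(C(F)(F)F)cc1>>C[O:3]/[CH:2]=[CH:7]/c1ccc(C(F)(F)F)cc1`.

As drawn, from left to right, this step is a 1,2-shift of hydrogen in a singlet carbene.

Take the left-hand structure, `C[O:3][C:2][CH2:7]c1ccc(C(F)(F)F)cc1`, atom by atom. C2 has two neighbours, O3 and C7, and bears no hydrogen: this is the carbene carbon. C7 is a methylene carbon. It holds two hydrogens, H7 being one of them, and it is bonded to C2 and to the phenyl ring. Now the right-hand structure, `C[O:3]/[CH:2]=[CH:7]/c1ccc(C(F)(F)F)cc1`. Here C2 has three neighbours, O3, C7 and the former H7, and C7 has three as well: C2, the phenyl ring and its one remaining hydrogen. Both sides hold the same atoms, one molecule on each side, and neither structure has a formal charge.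

Laying the two drawings over each other gives the bond changes. H7-C7 breaks. H7-C2 forms. C7-C2 rises to a double bond. The hydrogen therefore moves between two atoms that are bonded to each other on both sides of the arrow. The carbon that gives up H7 is the one bearing the phenyl ring, and the carbon that takes it up is the one bearing the methoxy group. The new double bond has the methoxy group on one of its carbons and the phenyl ring on the other, and each of those carbons has one hydrogen. The methyl group on O3, the phenyl ring and the trifluoromethyl group stay as they are drawn, with none of their own bonds among those that change. As a practical chemist I read the whole change off two carbons and one hydrogen. At the saddle point, how far have H7-C7 and H7-C2 come on their way?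

Counted from the minimum at the reactant end of the path, the energies are electronic, at B3LYP-D3(BJ)/def2-SVP in the gas phase; how far a bond has come is measured by the share made of its change in Wiberg bond order from end to end of the path. 18.7 kcal/mol up to the saddle point, -55.6 kcal/mol from end to end of the path. At the saddle point H7-C2 measures 1.32 Å (bond order 0.45) and H7-C7 measures 1.33 Å (bond order 0.45). There the two forming and breaking bonds have come 49% of their way on the mean; in its class, 127 steps computed alike, the median is 48% and eight of ten lie between 39% and 52%: this step lies inside that span. Of these steps the half with a reaction energy of -55.2 kcal/mol or under has its saddle points at a median of 44%, the other half at 50%: in this class the bonds have come less far at the saddle points of the more downhill steps; this step is of the more downhill half. Three classes, computed alike and ordered by their median reaction energies, each with that median and, behind it, the median of how far the bonds have come at its saddle points: this step's own class, 127 steps: -55.2 kcal/mol, 48%; 190 steps of the kind a propargyl Claisen-type [3,3]-sigmatropic rearrangement to an allene: -24.2 kcal/mol, 38%; 65 steps of the kind a sulfoxide syn elimination: +1.2 kcal/mol, 50%. On a next step of this step's class allow for 9 points to either side of the class's median: eight of ten or more of its steps lie within that; less far the more downhill that next step is. At the more reliable ωB97M-V/def2-TZVP the median reaction energy for the sulfoxide syn elimination would be about +10 kcal/mol in place of +1.2 kcal/mol.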